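`CO[C:3](C)=[C:4]=O.C1CC([CH:7]=[O:1])C1`

C3 of the ketene `CO[C:3](C)=[C:4]=O` carries a methoxy group and a methyl group, and a double bond joins it to C4, which also bears the terminal oxygen. C7 of the aldehyde `[O:1]=[CH:7]C1CCC1` carries a hydrogen and a cyclobutyl ring, and a double bond joins it to O1.

What has to change? C3-C7 forms as a new bond, and C4-O1 forms as a new bond. C3-C4 drops to a single bond. C7-O1 drops to a single bond as well. The product `CO[C@@]1(C)C(=O)O[C@@H]1C1CCC1` has a four-membered ring that holds one oxygen.

How hard should this be? The forecaster pictured O1 attacking C4, with C3 then closing onto C7. It expected the methoxy group on C3 to help that closure. It expected the cyclobutyl group to make the aldehyde somewhat less electrophilic. The forecaster reasoned that a polar saddle point would find no Lewis acid to activate the aldehyde and no solvent to stabilize it. The forecaster concluded that the barrier would suffer for both absences.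

What should the whole step release? The forecaster argued that trading two pi bonds for two sigma bonds should be strongly favorable. It expected the new ring and the lost donation from the methoxy group to pay back part of that gain, so that the reaction should end downhill by a moderate amount.

Now the height of the saddle point. Throughout, energies are given in electronic energy at ωB97M-V/def2-TZVP//B3LYP-D3(BJ)/def2-SVP in the gas phase, unless something else is named, and a barrier is counted from the separated molecules. For this step the calculation finds a barrier in electronic energy above the separated molecules at ωB97M-V/def2-TZVP//B3LYP-D3(BJ)/def2-SVP in the gas phase that comes to 14.7 kcal/mol. The blind forecast of 28.0 kcal/mol for the barrier in electronic energy above the separated molecules at ωB97M-V/def2-TZVP//B3LYP-D3(BJ)/def2-SVP in the gas phase lies 13.3 kcal/mol over the calculated value.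

And the two ends of the step? The calculation arrives at a reaction energy of -44.3 kcal/mol in electronic energy between the separate, relaxed molecules of the two sides at ωB97M-V/def2-TZVP//B3LYP-D3(BJ)/def2-SVP in the gas phase. As to the energy of the whole step, the blind forecast of -23.0 kcal/mol for the reaction energy in electronic energy between the separate, relaxed molecules of the two sides at ωB97M-V/def2-TZVP//B3LYP-D3(BJ)/def2-SVP in the gas phase lies 21.3 kcal/mol over the calculated value.

What does each further kind of energy do to the barrier? Zero-point energy is the vibrational energy that a molecule keeps even at absolute zero. Adding that term leads to a barrier in electronic energy with zero-point energy above the separated molecules at ωB97M-V/def2-TZVP//B3LYP-D3(BJ)/def2-SVP in the gas phase that comes to 16.3 kcal/mol.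

Going from electronic energy to enthalpy at B3LYP-D3(BJ)/def2-SVP in the gas phase moves the barrier, counted from the separated molecules, by 0.8 kcal/mol, which counts as about the same. That leaves a barrier in enthalpy above the separated molecules at ωB97M-V/def2-TZVP//B3LYP-D3(BJ)/def2-SVP in the gas phase that comes to 15.5 kcal/mol.

Free energy is the next question. Going from electronic energy to free energy (harmonic, 1 atm) at B3LYP-D3(BJ)/def2-SVP in the gas phase raises the barrier, counted from the separated molecules, by 14.9 kcal/mol. The value itself is a barrier in free energy (harmonic, 1 atm) above the separated molecules at ωB97M-V/def2-TZVP//B3LYP-D3(BJ)/def2-SVP in the gas phase that comes to 29.6 kcal/mol. Treating the low modes after Grimme brings a barrier in free energy (low modes after Grimme, 1 atm) above the separated molecules at ωB97M-V/def2-TZVP//B3LYP-D3(BJ)/def2-SVP in the gas phase that comes to 30.2 kcal/mol.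

The last choice is the standard state. The harmonic treatment on the molar standard state gives a barrier in free energy (harmonic, 1 M) above the separated molecules at ωB97M-V/def2-TZVP//B3LYP-D3(BJ)/def2-SVP in the gas phase that comes to 27.7 kcal/mol. The low-mode treatment on that standard state gives a barrier in free energy (low modes after Grimme, 1 M) above the separated molecules at ωB97M-V/def2-TZVP//B3LYP-D3(BJ)/def2-SVP in the gas phase that comes to 28.3 kcal/mol.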